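The forecaster saw the structures and which bonds change, with every number of the calculation hidden from it. The step as drawn is `N#C/[CH:4]=[CH:9]\[CH:5]=[CH2:7].CCOC(=O)[C:1]#[CH:8]>>CCOC(=O)[C:1]1=[CH:8][CH2:7][CH:5]=[CH:9][C@@H:4]1C#N`. The step drawn here, read from left to right, is a Diels-Alder reaction with an alkyne as the dienophile. Turning an acyl group about its bond to the alkyne carbon can give more than one saddle point, and only one of them is given here, so its barrier is not shown to be the lowest; in a check of twelve reactions of ester and ketone alkynes (b3lyp-d3bj with def2-svp, three starts each, one group turned) two or three were found, the next about as high as the lowest on ten.

Start with the two molecules on the left. Partner A is `[CH2:7]=[CH:5]/[CH:9]=[CH:4]\C#N`, which bears C4, C5, C7 and C9, and partner B is `[CH:8]#[C:1]C(=O)OCC`, which bears C1 and C8. Partner A is a four-carbon chain running C4, C9, C5, C7, with the cyano group on C4 and a methylene end at C7. Partner B has a triple bond between C1 and C8, with the ester group on C1 and a hydrogen on C8. Two bonds form, C7-C8 and C4-C1, so a six-membered ring closes. C7-C5 and C9-C4 each drop to a single bond, C5-C9 rises to a double bond, and C8-C1 goes from triple to double as drawn.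

The forecaster reasoned that the cyano group drained density from the diene and that the ester group drained density from the alkyne. It concluded that both partners would be electron-poor, with a weak frontier orbital match. The forecaster thought an alkyne a poorer partner than an alkene because it had to bend its linear framework. It reasoned that the cyano group on C4 would point inward in the reactive shape and raise the energy of the reacting geometry. The forecaster concluded that all this would lift the barrier. It reasoned that C4-C1 joined the two substituted ends. It thought the larger orbital coefficients lay on the unsubstituted ends C7 and C8. The forecaster concluded that C7-C8 would be the shorter of the two forming bonds at the saddle point. It judged the transition state central because it expected forming distances neither very long nor close to those of the product.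

Now to the calculation. It locates a saddle point with a single imaginary frequency of 456i cm-1, and the path has a single stage. The optimised structure has C7-C8 measuring 2.08 Å at the transition state. The forecast of 2.12 Å for C7-C8 proved 0.04 Å too long, which counts as a hit. On the side carrying the two substituents, the same structure has C4-C1 measuring 2.55 Å. The forecast of 2.40 Å for C4-C1 proved 0.15 Å too short, which counts as a hit. The finished ring has C7-C8 measuring 1.49 Å at the product end of the path and C4-C1 measuring 1.52 Å.

The bond orders are of Wiberg's kind, in the IAO basis and the charges are IAO charges, at B3LYP-D3(BJ)/def2-SVP. How far has each bond come at the saddle point? The two new bonds show a C7-C8 bond order of 0.41 at the transition state and a C4-C1 bond order of 0.19. Along the four-carbon chain the computed structure carries a C5-C9 bond order of 1.36, a C7-C5 bond order of 1.47 and a C9-C4 bond order of 1.51. The old triple bond stands at a C8-C1 bond order of 2.45. C7-C8 stands at 39% of its change in bond order, and C4-C1 stands at 19% of its change in bond order. Then the motion across the saddle point: C7-C8 makes up 71% of the stretching of the two forming bonds in the imaginary mode, and C4-C1 makes up 29% of the stretching of the two forming bonds in the imaginary mode. The two forming bonds have made 29% of their change in bond order on average at the transition state. The blind forecast that the transition state would be central does not hold: this is an early transition state.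

Next, the electrons. Partner A has given up 0.06 e of charge at the transition state, and partner B has taken up 0.06 e of charge at the transition state. On the orbital side, the gap from the HOMO of partner B to the LUMO of partner A at B3LYP-D3(BJ)/def2-SVP, 5.4 eV, is smaller than the gap from the HOMO of partner A to the LUMO of partner B at B3LYP-D3(BJ)/def2-SVP, 5.7 eV.

That leaves the energy. The level is ωB97M-V/def2-TZVP//B3LYP-D3(BJ)/def2-SVP in the gas phase, the energies are given in electronic energy and a barrier is counted from the separated molecules, unless something else is named. The calculation puts the whole step at a -66.6 kcal/mol reaction energy at ωB97M-V/def2-TZVP//B3LYP-D3(BJ)/def2-SVP in the gas phase, in electronic energy, between the separate, relaxed molecules of the two sides. Bending each molecule into its saddle-point shape has a price. The electronic distortion energy of partner A at B3LYP-D3(BJ)/def2-SVP in the gas phase, 18.0 kcal/mol, is larger than that of partner B, 10.7 kcal/mol. In the calculation, the 18.0 kcal/mol of electronic energy to distort partner A, the 10.7 kcal/mol of electronic energy to distort partner B and the electronic interaction energy of -13.7 kcal/mol between them add up to the barrier of 15.0 kcal/mol in electronic energy above the separated molecules at B3LYP-D3(BJ)/def2-SVP in the gas phase. The climb itself comes out as a 21.8 kcal/mol barrier at ωB97M-V/def2-TZVP//B3LYP-D3(BJ)/def2-SVP in the gas phase, in electronic energy, above the separated molecules. The blind forecast of 26.0 kcal/mol for the barrier in electronic energy above the separated molecules at ωB97M-V/def2-TZVP//B3LYP-D3(BJ)/def2-SVP in the gas phase proved 4.2 kcal/mol too high.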